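`CCC[C:8]1=[C:9](OC)[CH2:3][C:1](=O)[O:6][CH2:5]1`

C9 carries a methoxy group and C8 carries a propyl chain, and these two carbons share the ring double bond. C3 is a methylene that links C9 to the carbonyl carbon C1, and C5 is a methylene that links C8 to the ring oxygen O6. The six-membered ring thus runs through C8, C9, C3, C1, O6 and C5. The reaction as drawn is `CCC[C:8]1=[C:9](OC)[CH2:3][C:1](=O)[O:6][CH2:5]1>>CCC[C:8]([C:9](OC)=[CH2:3])=[CH2:5].O=[C:1]=[O:6]`. The step drawn here, read from left to right, is a retro-hetero-Diels-Alder loss of carbon dioxide from a 3,6-dihydro-2-pyranone to a diene. Two ring bonds break, C3-C1 and C5-O6. C1 leaves with its two oxygens as carbon dioxide, and O6-C1 rises to a double bond. C3, C9, C8 and C5 remain as the four-carbon chain of the diene, which keeps the methoxy group on C9 and the propyl chain on C8. C3-C9 and C8-C5 each rise to a double bond, and C9-C8 drops to a single bond.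

The forecaster reasoned that six electrons would circulate around the ring and that no intermediate would be needed. It expected one concerted transition state, with no zwitterion or diradical on the way. The forecaster argued that the methoxy group would make C3 the nucleophilic end of the diene in the cycloaddition direction. In that direction C3-C1 would form first. Read backward, C3-C1 should be the last to let go. The forecaster judged C5-O6 to be a weaker and more polar link without donor help, so it expected that bond to stretch earlier. C3-C1 was expected to lag and still break within the same stage. The forecaster reasoned that two sigma bonds would have to weaken at once before the diene conjugation and the linear carbon dioxide were recovered. It argued that the methoxy donor should lower the cost by polarizing the transition state. The forecaster inferred a value for the barrier from these two effects. The forecaster concluded that the transition state should sit roughly midway because the two bonds would have to stretch before the fragments gained stabilization and the diene would be only modestly stabilized.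

Following the path calls for two conventions. What follows is electronic energy at B3LYP-D3(BJ)/def2-SVP in the gas phase wherever nothing else is named, with each barrier counted from the minimum at the reactant end of the path. By bond order is meant the Wiberg bond order in the IAO basis.

Near the start of the stretch, the two ring bonds that must break are the place to look, C3-C1 and C5-O6. At 1% of the stretch of the path in which the bonds change the electronic energy at B3LYP-D3(BJ)/def2-SVP in the gas phase is 9.5 kcal/mol above the minimum at the reactant end of the path, with C3-C1 at 1.53 Å (bond order 0.94), C5-O6 at 1.55 Å (0.85). Where along the stretch does the transition state lie? The transition state lies at 46% of the stretch of the path in which the bonds change. The blind forecast that the transition state would be central holds: judged by how far the bond changes have come, the transition state is central. At that saddle point the same two ring bonds are again the ones to inspect. At 46% of the stretch of the path in which the bonds change the electronic energy at B3LYP-D3(BJ)/def2-SVP in the gas phase is 28.7 kcal/mol above the minimum at the reactant end of the path, with C3-C1 at 1.67 Å (bond order 0.74), C5-O6 at 2.19 Å (0.28). The point at 46% of that stretch is not the path's end: its energy stands 33.7 kcal/mol above the minimum at the product end of the path. The step has a -5.0 kcal/mol reaction energy in electronic energy between the minima at the two ends of the path at B3LYP-D3(BJ)/def2-SVP in the gas phase.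

Do the two ring bonds change together or one after the other? At the transition state, C3-C1 is less advanced than C5-O6. In the calculation, C5-O6 is half changed at 33% of the stretch of the path in which the bonds change, and C3-C1 is half changed at 66% of that stretch. On the sequence of the two bonds, the blind forecast that C5-O6 would change before C3-C1 along the path holds: along the path C3-C1 lags behind C5-O6. The forecast that the path would run in one stage holds: along the path the bonds change in one stage.

How high is the step as a whole? The calculation gives a barrier in electronic energy above the minimum at the reactant end of the path at B3LYP-D3(BJ)/def2-SVP in the gas phase that comes to 28.7 kcal/mol. Beside it stands a barrier in electronic energy above the minimum at the reactant end of the path at ωB97M-V/def2-TZVP//B3LYP-D3(BJ)/def2-SVP in the gas phase that comes to 33.1 kcal/mol. For the height of the climb, the blind forecast of 36.0 kcal/mol for the barrier in electronic energy above the minimum at the reactant end of the path at B3LYP-D3(BJ)/def2-SVP in the gas phase lies 7.3 kcal/mol over the calculated value.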